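`COC[C:9](=[CH2:2])[CH2:8][O:5][C:6](SC)=[S:4]>>COC[C:9]([CH2:2][S:4][C:6](SC)=[O:5])=[CH2:8]`

`CS[C:6]([O:5][CH2:8][C:9](c1ccncc1)=[CH2:2])=[S:4]>>CS[C:6](=[O:5])[S:4][CH2:2][C:9](c1ccncc1)=[CH2:8]`

Each of the two reactions drawn here, read from left to right, is a [3,3] rearrangement of an O-allylic thiono compound to the S-allylic thiolo compound, drawn as one step.

Common to the methoxymethyl member and the 4-pyridyl member is the framework that takes part in the rearrangement. In each reactant, the thiocarbonyl carbon C6 carries a methylthio group, a double bond to S4 and a single bond to O5; O5 is bonded to the methylene carbon C8, C8 to C9, and C9 by a double bond to the terminal methylene carbon C2. In both reactions S4-C2 forms and O5-C8 breaks. In the same step, C6-O5 rises to a double bond, S4-C6 drops to a single bond, C8-C9 rises to a double bond and C9-C2 drops to a single bond. The one group that is changed stands on C9, the middle carbon of the allylic unit. C9 is an atom of neither the bond that forms nor the bond that breaks, and it is next to C2 and to C8, the carbons that do carry those bonds. In the methoxymethyl member this group is a methylene unit bearing a methoxy group; in the 4-pyridyl member it is a six-membered ring holding one nitrogen, joined to C9 through the ring carbon opposite that nitrogen. Each product has C6 as a carbonyl carbon bonded to O5, the methylthio group and S4; S4 is bonded to C2, and C8 is the terminal methylene of the double bond at C9, with the changed group still on C9.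

No structure is optimised anew for either level: the geometries are those of B3LYP-D3(BJ)/def2-SVP; which barrier is the lower is said only for gaps over 1.0 kcal/mol; the zero of both barriers is the reactant at its lowest located minimum; electronic energy and the gas phase hold for every barrier here.

At M06-2X/def2-TZVP the barrier is 30.9 kcal/mol for the methoxymethyl member and 29.7 kcal/mol for the 4-pyridyl member: the 4-pyridyl member has the lower one, by 1.2 kcal/mol.

The methoxymethyl member comes to a barrier of 30.1 kcal/mol at ωB97M-V/def2-TZVP, the 4-pyridyl member to one of 29.2 kcal/mol: the two lie 0.9 kcal/mol apart, too close to call.

The methoxymethyl member's barrier moves by -0.8 kcal/mol from M06-2X/def2-TZVP to ωB97M-V/def2-TZVP, the 4-pyridyl member's by -0.5 kcal/mol; the 4-pyridyl member's barrier less the methoxymethyl member's makes a gap of -1.2 kcal/mol before the change and of -0.9 kcal/mol after, a move of 0.3 kcal/mol.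

Among 143 counted pairs that 121 reactions of the class form, the sizes of the moves have these medians: 1.2 kcal/mol for a barrier, 0.2 kcal/mol for a gap; for eight of ten gaps the move is 0.4 kcal/mol or less; counted over the 80 pairs whose gap is called at M06-2X/def2-TZVP: the same order at ωB97M-V/def2-TZVP in 73, the other order in none, too close to call in 7; this pair is one of those counted.

Turning to a further pair of the class, the gap at M06-2X/def2-TZVP stands for the gap at ωB97M-V/def2-TZVP, give or take 0.4 kcal/mol in eight cases of ten; a barrier by itself moves by 1.2 kcal/mol in the median, at least twice as far as a gap (0.2 kcal/mol); none of these numbers says how accurate either level is.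

This pair's gap moves by 0.3 kcal/mol, within the 0.4 kcal/mol that eight of ten keep; the 4-pyridyl member has the lower barrier at M06-2X/def2-TZVP; at ωB97M-V/def2-TZVP the two are too close to call.

How often such an estimate holds was counted on some computed cases of the class; for further cases it may hold less often.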